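Bonds to watch in `COC(OC)[C:6]([N-:1][N+:4]#[C:7]C)=[O:8]>>COC(OC)[c:6]1[n:1][n:4][c:7](C)[o:8]1`: C7-O8 is the one to make, and C6-O8, C7-N4 and N1-C6 change order while all stay in place. The step drawn here, read from left to right, is a ring closure of an N-acyl nitrile imine to a 1,3,4-oxadiazole. Note to self: start from the reactant, which is one open chain with no ring anywhere. C6 is a carbonyl carbon. It carries O8 by a double bond, and its other two neighbours are a dimethoxymethyl group and N1. N1 is drawn with a formal minus charge and has two neighbours, C6 and N4. N4 carries the formal plus charge and is joined to C7 by a triple bond. C7 bears a methyl group. The stretch from O8 through C6 and N1 and N4 to C7 holds five atoms, so a new C7-O8 bond closes a ring of five atoms. Nothing breaks outright here, and no atom enters or leaves. Three order changes come with the new bond, all readable from the drawings. C6-O8 drops to a single bond. N1-C6 rises to a double bond. C7-N4 drops from a triple to a double bond. N1 stays bonded to N4, as drawn on both sides. The dimethoxymethyl group is untouched as drawn: its central carbon still has one hydrogen and two methoxy groups. What is new in `COC(OC)[c:6]1[n:1][n:4][c:7](C)[o:8]1` is the ring, with O8 now bridging C6 and C7, and the formal charges on N1 and N4 are gone. In that ring C6 bears the dimethoxymethyl group and C7 bears the methyl group. On geometries from B3LYP-D3(BJ)/def2-SVP throughout: electronic energies in the gas phase, with barriers from the reactant at its lowest located minimum. At B3LYP-D3(BJ)/def2-SVP this step's barrier is 6.2 kcal/mol, at ωB97M-V/def2-TZVP 4.4 kcal/mol: a move by -1.8 kcal/mol. The 97 steps of its class computed alike show -1.6 kcal/mol in the median for that change, eight of ten between -2.3 kcal/mol and -1.4 kcal/mol: this step lies inside that span. In eight of ten or more of these steps the class's median, added to the barrier at B3LYP-D3(BJ)/def2-SVP, gave the barrier at ωB97M-V/def2-TZVP to within 0.7 kcal/mol: on a next step of the class computed alike allow for that much. For this step the sum is 4.6 kcal/mol and the barrier at ωB97M-V/def2-TZVP 4.4 kcal/mol: 0.2 kcal/mol apart, within the allowance; taken as it is, the barrier at B3LYP-D3(BJ)/def2-SVP misses that at ωB97M-V/def2-TZVP by 1.8 kcal/mol; this step is one of the 97 steps counted.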